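The bonds we have to deal with on the board, in `CCS[C@H]1C[C@@H:9]2[N:1]=[N:4][C@H:2]1[CH:7]=[N:3]2>>CCS[C@H]1C[CH:9]=[N:3][CH:7]=[CH:2]1.[N:4]#[N:1]`, are C2-N4 and N1-C9. Both break, and no new connection between atoms forms.

Let us read the left side slowly. C2 and C9 are the bridgeheads of a bicycle, and three bridges of two atoms each join them: N4 and N1, linked by a double bond; C7 and N3, also linked by a double bond; and the sulfur-bearing carbon on C2 with the methylene on C9. When the nitrogen bridge leaves, N4-N1 rises to a triple bond. In the ring left behind, C2-C7 rises to a double bond, C9-N3 rises to a double bond, and N3-C7 drops to a single bond. The two products are `CCS[C@@H]1C=CN=CC1`, a ring of six atoms that still carries the ethylthio group, and `N#N`.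

As drawn, from left to right, this step is a retro-Diels-Alder loss of dinitrogen from the bridged adduct of an azine and an alkene or allene.

We take the saddle point and the minima on both sides as optimised at B3LYP-D3(BJ)/def2-SVP, and every other level as a single point on those geometries. Two questions stand open. How high is the saddle point above the reactant, and what number does each level put on it?

For what comes next, energies are given in electronic energy at B3LYP-D3(BJ)/def2-SVP in the gas phase and a barrier is counted from the reactant at its lowest located minimum, unless something else is named. The climb from the bicyclic reactant comes out as a 7.4 kcal/mol barrier above the reactant at its lowest located minimum, in electronic energy at B3LYP-D3(BJ)/def2-SVP in the gas phase. Keeping the structures as they are, we start the single points with an 8.3 kcal/mol barrier above the reactant at its lowest located minimum, in electronic energy at B3LYP/def2-SVP//B3LYP-D3(BJ)/def2-SVP in the gas phase. The next level on the board returns a 12.1 kcal/mol barrier above the reactant at its lowest located minimum, in electronic energy at ωB97X-D/def2-SVP//B3LYP-D3(BJ)/def2-SVP in the gas phase. Its neighbour in the same row returns a 10.9 kcal/mol barrier above the reactant at its lowest located minimum, in electronic energy at ωB97X-D/6-311+G(d,p)//B3LYP-D3(BJ)/def2-SVP in the gas phase. The last level returns a 9.5 kcal/mol barrier above the reactant at its lowest located minimum, in electronic energy at M06-2X/6-311+G(d,p)//B3LYP-D3(BJ)/def2-SVP in the gas phase.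

Now the two ends of the path, with the ring and the dinitrogen apart from each other. The calculation starts us with a reaction energy that comes to -33.1 kcal/mol between the separate, relaxed molecules of the two sides, in electronic energy at B3LYP-D3(BJ)/def2-SVP in the gas phase. In the same order of levels, the next entry is a reaction energy that comes to -36.5 kcal/mol between the separate, relaxed molecules of the two sides, in electronic energy at B3LYP/def2-SVP//B3LYP-D3(BJ)/def2-SVP in the gas phase. Beneath it we write a reaction energy that comes to -31.2 kcal/mol between the separate, relaxed molecules of the two sides, in electronic energy at ωB97X-D/def2-SVP//B3LYP-D3(BJ)/def2-SVP in the gas phase. The row continues with a reaction energy that comes to -34.6 kcal/mol between the separate, relaxed molecules of the two sides, in electronic energy at ωB97X-D/6-311+G(d,p)//B3LYP-D3(BJ)/def2-SVP in the gas phase. It closes with a reaction energy that comes to -36.1 kcal/mol between the separate, relaxed molecules of the two sides, in electronic energy at M06-2X/6-311+G(d,p)//B3LYP-D3(BJ)/def2-SVP in the gas phase.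

How far apart do the barriers stand, each set beside the level that supplied the geometries? We go down the board once more. Set against B3LYP-D3(BJ)/def2-SVP, B3LYP/def2-SVP//B3LYP-D3(BJ)/def2-SVP moves the barrier, counted from the reactant at its lowest located minimum, by 0.9 kcal/mol: the two values count as about the same; both barriers are in electronic energy in the gas phase. For the second entry, set against B3LYP-D3(BJ)/def2-SVP, ωB97X-D/def2-SVP//B3LYP-D3(BJ)/def2-SVP raises the barrier, counted from the reactant at its lowest located minimum, by 4.7 kcal/mol; both barriers are in electronic energy in the gas phase. For the third, set against B3LYP-D3(BJ)/def2-SVP, ωB97X-D/6-311+G(d,p)//B3LYP-D3(BJ)/def2-SVP raises the barrier, counted from the reactant at its lowest located minimum, by 3.5 kcal/mol; both barriers are in electronic energy in the gas phase. For the fourth, set against B3LYP-D3(BJ)/def2-SVP, M06-2X/6-311+G(d,p)//B3LYP-D3(BJ)/def2-SVP raises the barrier, counted from the reactant at its lowest located minimum, by 2.1 kcal/mol; both barriers are in electronic energy in the gas phase.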